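Look at the reactant `C[c:4]1[n:6][n:5][nH:2][cH:7]1` with me and read what is drawn. You see a five-membered ring made of three nitrogens and two carbons. C4 carries a methyl group and is bonded to N6 and to C7. C7 carries a hydrogen and sits between C4 and N2. N2 is the nitrogen that bears a hydrogen, and its other neighbour in the ring is N5, which in turn is bonded to N6.

Now the product, `[H]/[N:2]=[CH:7]/[C-:4](C)[N+:6]#[N:5]`. What has happened? The ring is open. N2-N5 breaks, and that is the only bond that is cut. C7-N2 rises to a double bond, N5-N6 rises to a triple bond, C4-C7 drops to a single bond, and N2 keeps its hydrogen. C4, still with its methyl group, is drawn with a negative formal charge, N6 next to it with a positive one, and N5 becomes the end of the chain.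

Here you need an energy, and an energy needs a convention: the level is B3LYP-D3(BJ)/def2-SVP in the gas phase and the energies are given in electronic energy, unless something else is named; a barrier is counted from the minimum at the reactant end of the path. How high is the barrier for opening this ring, and how far does the number differ when other levels are applied to the same optimised saddle point and minima? For the geometry's own level the calculation finds a barrier of 30.0 kcal/mol in electronic energy above the minimum at the reactant end of the path at B3LYP-D3(BJ)/def2-SVP in the gas phase.

Take the other levels in turn. Leaving out the dispersion term, you get a barrier of 30.3 kcal/mol in electronic energy above the minimum at the reactant end of the path at B3LYP/def2-SVP//B3LYP-D3(BJ)/def2-SVP in the gas phase. Next in line stands a barrier of 36.0 kcal/mol in electronic energy above the minimum at the reactant end of the path at M06-2X/def2-TZVP//B3LYP-D3(BJ)/def2-SVP in the gas phase. The remaining level yields a barrier of 35.5 kcal/mol in electronic energy above the minimum at the reactant end of the path at ωB97M-V/def2-TZVP//B3LYP-D3(BJ)/def2-SVP in the gas phase.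

And the energy of the open product against the ring? The geometry's own level has a 22.8 kcal/mol reaction energy in electronic energy between the minima at the two ends of the path at B3LYP-D3(BJ)/def2-SVP in the gas phase. The single points bring a 22.7 kcal/mol reaction energy in electronic energy between the minima at the two ends of the path at B3LYP/def2-SVP//B3LYP-D3(BJ)/def2-SVP in the gas phase, then a 24.9 kcal/mol reaction energy in electronic energy between the minima at the two ends of the path at M06-2X/def2-TZVP//B3LYP-D3(BJ)/def2-SVP in the gas phase. To complete the set you have a 26.9 kcal/mol reaction energy in electronic energy between the minima at the two ends of the path at ωB97M-V/def2-TZVP//B3LYP-D3(BJ)/def2-SVP in the gas phase.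

Now the shifts of the barrier, in the same order of levels. As for the dispersion term, at B3LYP-D3(BJ)/def2-SVP, in electronic energy, the D3(BJ) dispersion term moves the barrier, counted from the minimum at the reactant end of the path, by 0.2 kcal/mol, which counts as about the same. Set against B3LYP-D3(BJ)/def2-SVP, M06-2X/def2-TZVP//B3LYP-D3(BJ)/def2-SVP raises the barrier, counted from the minimum at the reactant end of the path, by 6.0 kcal/mol, both in electronic energy in the gas phase. Set against B3LYP-D3(BJ)/def2-SVP, ωB97M-V/def2-TZVP//B3LYP-D3(BJ)/def2-SVP raises the barrier, counted from the minimum at the reactant end of the path, by 5.4 kcal/mol, both in electronic energy in the gas phase.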